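What the forecaster could see: the drawn reaction and the list of bonds that change, and nothing else. No number of the calculation reached it, neither a length nor an energy. I start where it started, with the reaction as drawn: `CCC[C:7]1=[C:2](C#N)[C:6](=[O:8])[C:3](=[O:4])[O:1]1>>CCC[C:7]([C:2](C#N)=[C:6]=[O:8])=[O:1].[C-:3]#[O+:4]`. As drawn, from left to right, this step is a loss of carbon monoxide from a furan-2,3-dione to an alpha-oxoketene.

Reading the labels, the ring has five atoms: O1, C3, C6, C2 and C7. C3 carries O4 as a carbonyl and C6 carries O8 as a carbonyl, so the two carbonyl carbons sit next to each other. C2 bears the cyano group, C7 bears the propyl chain, and the ring double bond joins C7 and C2. Two bonds break, O1-C3 and C3-C6, and C3 is the atom they share. C3 leaves with O4 as carbon monoxide, and C3-O4 rises to a triple bond. The rest of the ring opens into a chain: O1-C7 rises to a double bond, C2-C7 drops to a single bond and C6-C2 rises to a double bond. That leaves C7 as a ketone carbon and C6 as the ketene carbon holding O8, while the cyano group stays on C2.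

The forecaster pictured one fragmentation in which both ring bonds stretch as the electrons of the C2-C7 double bond reorganise. One would expect the lone pair on O1 and the developing carbonyl at C7 to help O1-C3 stretch. It expected this bond to be the longer of the two at the saddle point. The forecaster argued that breaking C3-C6 requires C2 to begin building the ketene double bond. C3-C6 was thought to stay shorter at the saddle point despite help from the cyano group. The forecaster reasoned that two ring bonds must be stretched hard before the new pi bonds compensate. The step should therefore carry a barrier set by that cost. A transition state roughly midway was expected, with both breaking bonds stretched well past their equilibrium values.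

Now the calculation. I keep the order lengths, bond orders, charges, then energies, so that each number lands on the question it answers.

The optimised reactant has O1-C3 measuring 1.40 Å at the reactant end of the path and C3-C6 measuring 1.56 Å. Moving to the saddle region, the structure shows O1-C3 measuring 2.18 Å at the transition state; the forecast of 2.05 Å for O1-C3 was 0.13 Å too short, which counts as a hit. The second ring bond comes with C3-C6 measuring 2.18 Å; the forecast of 1.85 Å for C3-C6 was 0.33 Å too short.

Lengths leave the electrons out. By bond order is meant the Wiberg bond order in the IAO basis, by charge the IAO charge, at B3LYP-D3(BJ)/def2-SVP. For the two ring bonds on their way out, the bond order of O1-C3 at the transition state, 0.18, is smaller than that of C3-C6, 0.28. For the bonds that the ring opening rebuilds, the same point has O1-C7 with a bond order of 1.70 at the transition state, C6-C2 with a bond order of 1.39 and C2-C7 with a bond order of 1.08. The two carbon-oxygen bonds outside the ring sit at C3-O4 with a bond order of 2.44 and C6-O8 with a bond order of 2.04.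

Charge next, each atom beside its own start. The leaving carbon shows 0.47 e on C3 at the reactant end of the path and 0.25 e on C3 at the transition state. The ring oxygen shows -0.30 e on O1 at the reactant end of the path and -0.39 e on O1 at the transition state. The ketone carbon shows 0.31 e on C6 at the reactant end of the path and 0.46 e on C6 at the transition state.

How far have the two breaking bonds come? O1-C3 has covered 82% of the way to its product bond order, and C3-C6 has covered 68% of the way to its product bond order. On average the two breaking bonds stand at 75% of their change in bond order. The pair of them comes with a synchronicity of 0.91 at the transition state. Along the path C3-C6 lags behind O1-C3. The blind forecast that the transition state would be central does not hold: this is a late transition state. The path runs in one stage.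

Last, the energies. The level is ωB97M-V/def2-TZVP//B3LYP-D3(BJ)/def2-SVP in the gas phase and the energies are given in free energy (low modes after Grimme, 1 atm), unless something else is named; a barrier is counted from the reactant at its lowest located minimum. For the overall step the calculation gives a reaction energy in free energy (low modes after Grimme, 1 atm) between the separate, relaxed molecules of the two sides at ωB97M-V/def2-TZVP//B3LYP-D3(BJ)/def2-SVP in the gas phase that comes to -0.2 kcal/mol.

A note on the surroundings comes ahead of the barrier itself. Going from the gas phase to the SMD (solvation model based on density) continuum model of toluene at B3LYP-D3(BJ)/def2-SVP, in electronic energy, raises the barrier, counted from the reactant at its lowest located minimum, by 3.2 kcal/mol. Going from the gas phase to the SMD (solvation model based on density) continuum model of acetonitrile at B3LYP-D3(BJ)/def2-SVP, in electronic energy, raises the barrier, counted from the reactant at its lowest located minimum, by 5.4 kcal/mol.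

Then the climb in the gas phase, level by level. The barrier in free energy (low modes after Grimme, 1 atm) above the reactant at its lowest located minimum in the gas phase, always with the saddle point and the minima on both sides as optimised at B3LYP-D3(BJ)/def2-SVP, comes to 25.0 kcal/mol at B3LYP-D3(BJ)/def2-SVP, 23.1 kcal/mol at M06-2X/6-311+G(d,p), 24.2 kcal/mol at M06-2X/def2-TZVP, 29.8 kcal/mol at ωB97X-D/def2-SVP and 23.5 kcal/mol at ωB97M-V/def2-TZVP. The blind forecast of 31.0 kcal/mol for the barrier in free energy (low modes after Grimme, 1 atm) above the reactant at its lowest located minimum at ωB97M-V/def2-TZVP//B3LYP-D3(BJ)/def2-SVP in the gas phase was 7.5 kcal/mol too high.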